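The question is how the step `CO[C:6]1=[C:7](C)[CH2:3]S[CH2:8]1>>CO[c:6]1[c:7](C)[cH:3]s[cH:8]1.[H][H]` runs from the reactant end of its path to the product end, bond by bond, and how high its barrier stands.

The answer starts at the reactant end, with `CO[C:6]1=[C:7](C)[CH2:3]S[CH2:8]1`. This is a five-membered ring of four carbons and one sulfur. Sulfur joins C3 and C8, which are both methylene carbons. C6 bears the methoxy group, C7 bears the methyl group, and the ring's one double bond lies between C6 and C7. H3 is one of the two hydrogens on C3, and H8 is one of the two hydrogens on C8. The step drawn here, read from left to right, is a loss of dihydrogen from a five-membered ring (a 1,4-elimination across the ring). The right-hand side of the drawing shows `CO[c:6]1[cH:8]s[cH:3][c:7]1C` and `[H][H]`. Reading the two sides against each other, two bonds break, H3-C3 and C8-H8, and one bond forms, H3-H8. In the ring, C3-C7 and C6-C8 gain double-bond character, and C7-C6 drops to a single bond. The two departing hydrogens start on separate carbons, both joined to sulfur, and leave as one molecule.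

The setting, unless another is named: electronic energy, B3LYP-D3(BJ)/def2-SVP, the gas phase, with a barrier measured from the minimum at the reactant end of the path. Bond orders are Wiberg bond orders in the IAO basis.

Along the path the atoms to watch are H3 and H8, and the carbons C3 and C8 that hold them. 6% into the stretch of the path in which the bonds change, the electronic energy at B3LYP-D3(BJ)/def2-SVP in the gas phase stands at 35.3 kcal/mol above the minimum at the reactant end of the path; H3-H8 is 1.53 Å long (bond order 0.06), H3-C3 is 1.23 Å long (0.85), C8-H8 is 1.23 Å long (0.85).

Where does the transition state lie? The transition state lies at 36% of the stretch of the path in which the bonds change. Early or late is judged here by the bond orders: on average the three forming and breaking bonds have come 49% of their way at the transition state (early under 40%, late over 60%), which makes it central; the place on the way, in per cent of the stretch, is a second measure. The climb to the transition state comes out as a 60.3 kcal/mol barrier above the minimum at the reactant end of the path, in electronic energy at B3LYP-D3(BJ)/def2-SVP in the gas phase. Beside it stands a 63.8 kcal/mol barrier above the minimum at the reactant end of the path, in electronic energy at ωB97M-V/def2-TZVP//B3LYP-D3(BJ)/def2-SVP in the gas phase.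

The two carbon-hydrogen bonds on either side of sulfur invite a comparison. Which of them, C8-H8 or H3-C3, has come further at the transition state? C8-H8 and H3-C3 are about equally far along at the transition state.

Do the three bonds change one after the other or as a set? Along the path C8-H8 and H3-C3 change together, and along the path H3-C3 and H3-H8 change together. The path runs in one stage.

The bond to look at next is H3-H8, between the two hydrogens. 76% into the stretch of the path in which the bonds change, the electronic energy at B3LYP-D3(BJ)/def2-SVP in the gas phase stands at 43.9 kcal/mol above the minimum at the reactant end of the path; H3-H8 is 0.78 Å long (bond order 0.87), H3-C3 is 1.95 Å long (0.09), C8-H8 is 1.95 Å long (0.09).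

At 76% of that stretch the path is not yet at its end: the energy there lies 30.1 kcal/mol above the minimum at the product end of the path. For the step, the calculation gives a reaction energy of 13.8 kcal/mol between the minima at the two ends of the path, in electronic energy at B3LYP-D3(BJ)/def2-SVP in the gas phase.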